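Before any number is trusted, what do the drawn structures say? In `CC[C:8](C)=[N+:9]=[N-:2]` the carbon C8 bears an ethyl group and a methyl group and is joined to N9, which carries the positive formal charge; the terminal N2 carries the negative one. In `C[C:5]#[C:4]C(F)(F)F` the triple bond lies between C5, which bears a methyl group, and C4, which bears the trifluoromethyl group. The product `CC[C@@:8]1(C)[N:9]=[N:2][C:4](C(F)(F)F)=[C:5]1C` is a ring of five atoms as drawn.

Which bonds have to change to get there? C8-C5 forms and N2-C4 forms. C8-N9 drops to a single bond, and C5-C4 is drawn triple on one side and double on the other. At the saddle point the reacting atoms form a ring of five atoms. The saddle point and the minima on both sides of it were optimised at B3LYP-D3(BJ)/def2-SVP in the gas phase; every other level named below is a single point on those geometries.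

What has to be fixed before a barrier means anything? The convention: energies are given in electronic energy at B3LYP-D3(BJ)/def2-SVP in the gas phase, unless something else is named, and a barrier is counted from the complex of the two partners.

How high is the climb to the saddle point, and what does each level make of it? For this step, on the geometries optimised at B3LYP-D3(BJ)/def2-SVP, the saddle point's and those of the minima on both sides, the barrier in electronic energy above the complex of the two partners in the gas phase comes to 12.6 kcal/mol at B3LYP-D3(BJ)/def2-SVP, 11.8 kcal/mol at B3LYP-D3(BJ)/6-31G(d) and 11.2 kcal/mol at PBE0-D3(BJ)/def2-TZVP.

What lies at the other end of the path? At the geometry's own level the step has a reaction energy in electronic energy between the minima at the two ends of the path at B3LYP-D3(BJ)/def2-SVP in the gas phase that comes to -53.1 kcal/mol. The next level in the order of names yields a reaction energy in electronic energy between the minima at the two ends of the path at B3LYP-D3(BJ)/6-31G(d)//B3LYP-D3(BJ)/def2-SVP in the gas phase that comes to -55.7 kcal/mol. The remaining level returns a reaction energy in electronic energy between the minima at the two ends of the path at PBE0-D3(BJ)/def2-TZVP//B3LYP-D3(BJ)/def2-SVP in the gas phase that comes to -60.0 kcal/mol.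

A sceptic still asks how far a quoted barrier depends on the level named beside it. How does each single point stand against the geometry's own level? Taking the levels in the same order, in electronic energy in the gas phase, the change from B3LYP-D3(BJ)/def2-SVP to B3LYP-D3(BJ)/6-31G(d)//B3LYP-D3(BJ)/def2-SVP moves the barrier, counted from the complex of the two partners, by 0.8 kcal/mol, which counts as about the same. As for the remaining level, in electronic energy in the gas phase, the change from B3LYP-D3(BJ)/def2-SVP to PBE0-D3(BJ)/def2-TZVP//B3LYP-D3(BJ)/def2-SVP lowers the barrier, counted from the complex of the two partners, by 1.4 kcal/mol.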